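How far can the median barrier of a class stand in for the barrier of one of its members? The question is put here to one rearrangement, `C[c:9]1o[c:6](N)[cH:8][c:2]1N>>C[C:9]12O[C:6]1(N)[CH:8]=[C:2]2N`.

The reactant `C[c:9]1o[c:6](N)[cH:8][c:2]1N` is a ring of five atoms as drawn: one oxygen and four carbons. C9 and C6 are the two carbons bonded to the oxygen; C9 carries a methyl group and C6 an amino group. C2, next to C9, carries the second amino group, and C8, which bears a hydrogen, lies between C2 and C6. In the product `C[C:9]12O[C:6]1(N)[CH:8]=[C:2]2N` a new bond C6-C9 forms across the ring. C6, C9 and the oxygen then make a ring of three atoms, and C9, C6, C8 and C2 make a ring of four atoms; the two rings are joined along the new bond. The remaining changes can be read from the drawings as well. C6-C8 drops to a single bond, C2-C8 rises to a double bond, and C9-C2 drops to a single bond. One bond forms, and the oxygen keeps both of its carbon neighbours.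

How high is the climb to such a bicyclic product? For what comes next, energies are given in electronic energy at ωB97M-V/def2-TZVP//B3LYP-D3(BJ)/def2-SVP in the gas phase, unless something else is named, and a barrier is counted from the minimum at the reactant end of the path. For this rearrangement the calculation finds a barrier of 75.6 kcal/mol in electronic energy above the minimum at the reactant end of the path at ωB97M-V/def2-TZVP//B3LYP-D3(BJ)/def2-SVP in the gas phase. The product end of the path lies at a reaction energy of 56.0 kcal/mol in electronic energy between the minima at the two ends of the path at ωB97M-V/def2-TZVP//B3LYP-D3(BJ)/def2-SVP in the gas phase. As for the place of the saddle point on the path, the transition state is early.

What could have been said of this barrier from related reactions alone? The class is defined by the bonds that form and change their bond order (C6-C9 forms, and C6-C8 and C2-C8 and C9-C2 change their bond order), by one reactant molecule and by the RGD1 data set, computed anew at B3LYP-D3(BJ)/def2-SVP; nothing else is shared by rule. The numbers of the class are counted over the 39 reactions of this class from the RGD1 data set that we have computed anew, each with a path of our own that joins its two ends. The anchor taken from this set is a median barrier of the class of 86.2 kcal/mol in electronic energy above the minimum at the reactant end of the path. The upper part of the distribution is marked by a 90th-percentile barrier of the class of 91.3 kcal/mol, and the energies of reaction are summarised by a median reaction energy of the class of 57.2 kcal/mol in electronic energy.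

What does the card say for the present case when that case is left out of the count? In the comparison with the computed value, the class card's estimate of 86.3 kcal/mol for the barrier in electronic energy above the minimum at the reactant end of the path at ωB97M-V/def2-TZVP//B3LYP-D3(BJ)/def2-SVP in the gas phase, made without this reaction, came out 10.7 kcal/mol too high. How good is an estimate of this sort across the set? The test that removes one reaction at a time yields a mean absolute error of 5.7 kcal/mol for the card's own estimate of the barrier in electronic energy (the median of the other members), each member left out in turn, and for 23% of the members the left-out estimate lies within two kcal/mol of the calculated barrier.

The same procedure applies to the geometry of the forming bond. Across the set the saddle points show a median C6-C9 length of 1.86 Å at the transition states of the class and a 90th-percentile C6-C9 length of 1.94 Å. This reaction's own optimised saddle point has a C6-C9 distance of 1.83 Å at the transition state. Set against that distance, the class card's estimate of 1.86 Å for C6-C9 at the transition state, made without this reaction, came out 0.03 Å too long.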